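Notes to self, the step to work through, as drawn: `CC(C)/[CH:6]=[S+:2]/[O-:8].CC(=O)OCC[C:5]#[CH:1]>>CC(=O)OCC[C:5]1=[CH:1][O:8][S:2][C@@H:6]1C(C)C`.

The forecaster reasoned that C6 and O8 would be the two ends that must bond to the triple bond, and that S2 would sit in the middle and simply become a ring member.

As drawn, from left to right, this step is a 1,3-dipolar cycloaddition of a sulfine (a thiocarbonyl oxide) to an alkyne.

Here partner A is `CC(C)/[CH:6]=[S+:2]/[O-:8]`, which bears S2, C6 and O8, and partner B is `[CH:1]#[C:5]CCOC(C)=O`, which bears C1 and C5.

Reading the drawing before going on: C6 carries the isopropyl group and one hydrogen, and it is double-bonded to S2. S2 also carries O8, with a formal positive charge on the sulfur and a formal negative charge on the oxygen. On the other side, C1 is the terminal carbon of the triple bond and C5 is the internal one. C5 carries a chain of two methylene units that ends in the ester group. C6-C5 and O8-C1 are the two new bonds. C6-S2 drops to a single bond and C5-C1 drops to a double bond. The product ring has five atoms, C5, C1, O8, S2 and C6, the formal charges are gone, and C6 is a stereocentre.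

Now the forecast for the contacts. The forecaster reasoned that C6-C5 would be the longer and less developed one at the transition state. It argued that two carbons with diffuse orbitals would be meeting there, and it thought that the isopropyl group on C6 would be approaching the substituted carbon C5. O8-C1 should be the shorter and more advanced contact, since a compact, charged oxygen would be reaching a terminal carbon with nothing in its way.

Then the forecast for the height. The forecaster expected the ester group to be a spectator, because it should be too remote from C5 to conjugate with the triple bond. It reasoned that alkynes would be poorer partners than alkenes in this kind of step, since their pi bond should be stiffer and the new ring should pay for its internal double bond. It also thought that a soft, polarizable sulfine should lower the cost somewhat. From these pulls the forecaster expected one figure for the barrier above the complex.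

Last, the forecast for the look of the transition state. The forecaster pictured both forming bonds as stretched beyond their final values yet clearly engaged, and it concluded that the saddle point would be central.

Now the calculation. The path runs in one stage.

The optimised saddle point has a C6-C5 distance of 2.27 Å at the transition state. The forecast of 2.30 Å for C6-C5 was 0.03 Å too long, which counts as a hit.

The other contact comes out as an O8-C1 distance of 2.11 Å. The forecast of 2.05 Å for O8-C1 was 0.06 Å too short, which counts as a hit.

For comparison, the finished ring has a C6-C5 distance of 1.52 Å at the product end of the path and an O8-C1 distance of 1.36 Å.

Next, how far the bonds have come. Bond orders are Wiberg bond orders in the IAO basis and charges are IAO charges, at B3LYP-D3(BJ)/def2-SVP.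

The two new contacts carry C6-C5 with a bond order of 0.33 at the transition state and O8-C1 with a bond order of 0.32. The bonds of the starting skeleton stand as C6-S2 with a bond order of 1.35, C5-C1 with a bond order of 2.48 and S2-O8 with a bond order of 1.14.

In terms of progress, C6-C5 stands at 33% of its change in bond order, and O8-C1 stands at 29% of its change in bond order. Over both, the two forming bonds have made 31% of their change in bond order on average. The step has a synchronicity of 0.95 at the transition state.

Where on the path does that put the saddle point? The blind forecast that the transition state would be central does not hold: the saddle point is early.

A look at two atoms of the new ring: the calculation has C6 with a charge of -0.36 e at the reactant end of the path and C6 with a charge of -0.27 e at the transition state. At the other end of the ring closure it has C1 with a charge of -0.22 e at the reactant end of the path and C1 with a charge of -0.13 e at the transition state.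

The orbitals of the two partners come next. The gap from the HOMO of partner A to the LUMO of partner B at B3LYP-D3(BJ)/def2-SVP, 6.8 eV, is larger than the gap from the HOMO of partner B to the LUMO of partner A at B3LYP-D3(BJ)/def2-SVP, 5.4 eV.

Energies now. Barriers are counted from the complex of the two partners; unless something else is named they are given in electronic energy, in the gas phase, at ωB97M-V/def2-TZVP//B3LYP-D3(BJ)/def2-SVP.

Over the whole step there is a -46.7 kcal/mol reaction energy in electronic energy between the minima at the two ends of the path at ωB97M-V/def2-TZVP//B3LYP-D3(BJ)/def2-SVP in the gas phase.

Splitting the climb into what each partner pays and what the contact returns: the 12.5 kcal/mol of electronic energy to distort partner A, the 11.6 kcal/mol of electronic energy to distort partner B and the electronic interaction energy of -12.7 kcal/mol between them add up to the barrier of 11.4 kcal/mol in electronic energy above the separated molecules at B3LYP-D3(BJ)/def2-SVP in the gas phase.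

From the complex itself the calculation gives a barrier in electronic energy above the complex of the two partners at ωB97M-V/def2-TZVP//B3LYP-D3(BJ)/def2-SVP in the gas phase that comes to 28.3 kcal/mol. The blind forecast of 18.0 kcal/mol for the barrier in electronic energy above the complex of the two partners at ωB97M-V/def2-TZVP//B3LYP-D3(BJ)/def2-SVP in the gas phase was 10.3 kcal/mol too low.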